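In `CC12OC=[CH:4][CH:6]1[O:8]2>>CC1(OC=[CH2:4])[O+:8]=[C-:6]1`, you have to form C4-H6 and break C6-H6 and C6-C4. A class means here the same pattern of bonds that form, break or change their order, between the same elements; its members are steps of two public data sets, computed anew.

What are you looking at on the left? The reactant, `CC12OC=[CH:4][CH:6]1[O:8]2`, is built from two rings that share one carbon-carbon bond. One end of that shared bond is an unlabelled carbon that carries the methyl group; call it the methyl-bearing carbon. The other end is C6. The methyl-bearing carbon is bonded to four neighbours: the methyl group, C6, O8 and a ring oxygen. The methyl-bearing carbon, C6 and O8 make up a three-membered ring. The five-membered ring runs from the methyl-bearing carbon through the ring oxygen to an unlabelled alkene carbon, on to C4 and C6, and back.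

What sits at the reacting atoms? C6 bears H6 and is bonded to C4, to O8 and to the methyl-bearing carbon. C4 bears one hydrogen of its own and is joined by a double bond to the alkene carbon on the ring oxygen. O8 carries no hydrogen, and its two neighbours are C6 and the methyl-bearing carbon.

Where does H6 end up? It passes from C6 to C4. What is new in the product, `[CH2:4]=COC1(C)[C-:6]=[O+:8]1`? The five-membered ring is open, and C4 is now the methylene end of a vinyloxy group on the methyl-bearing carbon. C6 bears no hydrogen. C6-O8 rises to a double bond in the three-membered ring, drawn with a positive charge on O8 and a negative charge on C6.

At the saddle point, three of the four named atoms form a ring, and a bond that changes lies outside it.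

Both barriers are electronic energies in the gas phase, counted from the minimum at the reactant end of the path, on geometries from B3LYP-D3(BJ)/def2-SVP. The barrier of this step: 87.9 kcal/mol at B3LYP/def2-SVP; 87.6 kcal/mol at B3LYP-D3(BJ)/def2-SVP; the move, -0.3 kcal/mol. Eight of ten of the 223 steps of its class computed alike show a move between -0.6 kcal/mol and +0.2 kcal/mol, with a median of -0.3 kcal/mol: this step lies inside that span. A small median move, -0.3 kcal/mol: what counts on a next step of this class computed alike is the allowance, 0.5 kcal/mol around the barrier at B3LYP/def2-SVP with the median added: it held in eight of ten or more of these steps. For this step too the sum came within the allowance: 87.6 kcal/mol, 0.0 kcal/mol from its barrier at B3LYP-D3(BJ)/def2-SVP; with nothing added the two barriers lie 0.3 kcal/mol apart; this step is itself among the 223 steps counted.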